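Which bonds must be made and broken in the step `COC/[N:6]=[C:7](\C)[N:5]=[N+:1]=[N-:9]>>COC[n:6]1[c:7](C)[n:5][n:1][n:9]1`, and what are the molecules on its two sides?

As drawn, from left to right, this step is an azide-tetrazole ring closure.

N6-N9 is the one new bond, and no pair of bonded atoms comes apart. The reactant is an open chain. Its C7 carries a methyl group, is double-bonded to N6 and single-bonded to N5. N5 belongs to the azide group, a chain of N5, N1 and N9 with a formal positive charge on N1 and a formal negative charge on the terminal N9. N6 bears a methoxymethyl group, whose methylene carbon links N6 to the oxygen. The product is an uncharged molecule with a five-membered ring of N6, C7, N5, N1 and N9, four nitrogens and one carbon. Written with alternating bonds, N6-C7 and N5-N1 drop to single bonds and C7-N5 rises to a double bond.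

The comparison is of electronic energies in the gas phase; by reaction energy is meant the difference between the reactant and the product, each at its lowest located minimum; one set of geometries, optimised at B3LYP-D3(BJ)/def2-SVP, serves both levels. This step's reaction energy is -20.1 kcal/mol at M06-2X/def2-TZVP and -22.9 kcal/mol at ωB97M-V/def2-TZVP; that is a shift of -2.8 kcal/mol. Over 401 counted steps of this class, the shift has a median of -2.4 kcal/mol, eight of ten from -2.9 kcal/mol to -2.2 kcal/mol; among those counted, this step lies inside that span. On a further step of the class, its reaction energy at M06-2X/def2-TZVP less 2.4 kcal/mol stands for the one at ωB97M-V/def2-TZVP, give or take 0.5 kcal/mol (how far that span reaches from its median); the margin tells how well the one level can stand in for the other in this class, not how accurate either is. Applied to this step, the rule turns -20.1 kcal/mol into -22.5 kcal/mol (less 2.4 kcal/mol), where ωB97M-V/def2-TZVP gives -22.9 kcal/mol; the two values lie 0.4 kcal/mol apart, inside the margin.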